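`O=C[N:5]([CH:9]=[O:7])[CH3:4]`

Three bonds have to break here: C9-H9, C4-H4 and N5-C9. One bond, H4-H9, forms. The starting material is `CN(C=O)C=O`, a nitrogen that carries a methyl group and two formyl groups. With labels it reads `O=C[N:5]([CH:9]=[O:7])[CH3:4]`. One formyl group stays as it is and plays no part in the bookkeeping. The other one, built on C9, gives up its hydrogen H9 and is cut loose from N5. The methyl carbon C4 gives up H4. The two hydrogens pair up and leave as `[H][H]`. What remains of the formyl group leaves as `[C-]#[O+]`, and the nitrogen fragment is left as `[CH2:4]=[N:5]C=O`, in which C4-N5 rises to a double bond. One molecule falls apart into three.

At the saddle point, five of the six named atoms form a ring: H9, C9, N5, C4 and H4. O7 hangs outside that ring on C9, and its bond to C9 is the changing bond that lies outside the ring.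

The saddle point and the minima on both sides of it were optimised at B3LYP-D3(BJ)/def2-SVP in the gas phase. The two other levels are single points on those structures. A chemist who reads a barrier in a paper reads it at some level. How high is the barrier for this fragmentation? How does the number differ when the level is exchanged?

A word on conventions comes ahead of the energies: unless something else is named, an energy here is an electronic energy at B3LYP-D3(BJ)/def2-SVP in the gas phase, and a barrier is counted from the minimum at the reactant end of the path.

The shifts are the thing to look at ahead of the barriers. For one exchange of level, in electronic energy in the gas phase, the change from B3LYP-D3(BJ)/def2-SVP to M06-2X/def2-TZVP//B3LYP-D3(BJ)/def2-SVP raises the barrier, counted from the minimum at the reactant end of the path, by 2.1 kcal/mol. For the other exchange, in electronic energy in the gas phase, the change from B3LYP-D3(BJ)/def2-SVP to ωB97M-V/def2-TZVP//B3LYP-D3(BJ)/def2-SVP moves the barrier, counted from the minimum at the reactant end of the path, by 0.6 kcal/mol, which counts as about the same.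

Now the barriers themselves, in the same order of levels. For this one saddle point, the barrier in electronic energy above the minimum at the reactant end of the path in the gas phase, always with the saddle point and the minima on both sides as optimised at B3LYP-D3(BJ)/def2-SVP, comes to 89.5 kcal/mol at B3LYP-D3(BJ)/def2-SVP, 91.6 kcal/mol at M06-2X/def2-TZVP and 90.2 kcal/mol at ωB97M-V/def2-TZVP.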